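`N#CC[C@@H:2]1[O:6][CH2:3]1`

Question: what does replacing the methyl group on C2 of a terminal epoxide by a cyanomethyl group do to the barrier of the ring opening in which H3 moves from C3 to C2?

Start from the structures as drawn. The cyanomethyl member is `N#CC[C@H:2]1[CH2:3][O:6]1` and the methyl member is `C[C@H:2]1[CH2:3][O:6]1`. Each is a ring of three atoms, C2, C3 and O6. C3 is a methylene carbon, and H3 is one of its hydrogens. C2 bears one hydrogen and the group that varies. The labelled reaction of the cyanomethyl member is `N#CC[C@@H:2]1[O:6][CH2:3]1>>N#CC[CH2:2][O+:6]=[CH-:3]`. In it C2-H3 forms, C3-H3 breaks and C2-C3 breaks, while O6 stays attached to both carbons. The varied group thus sits directly on an atom that gains one bond and gives up another. The cyano group itself stands one methylene further out.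

The forecaster reasoned that the electrons of the ring carbon-carbon bond would stay with C3. It reasoned that C2 would take up the hydrogen with its electron pair and would be short of electrons during the shift. A methyl group was expected to support such a centre by mild donation. The cyano group was expected to pull density away through the methylene, so that C2 would accept the migrating hydrogen less well. The forecaster thought the effect would be weakened by the intervening methylene. It therefore expected the methyl member to have the lower barrier, with a gap that would stay small.

On the convention for energies, unless something else is named, an energy here is an electronic energy at ωB97M-V/def2-TZVP on geometries from B3LYP-D3(BJ)/def2-SVP in the gas phase, and a barrier is counted from the minimum at the reactant end of the path. The blind forecast that the methyl member would have the lower barrier holds: the barrier in electronic energy above the minimum at the reactant end of the path at ωB97M-V/def2-TZVP//B3LYP-D3(BJ)/def2-SVP in the gas phase for the cyanomethyl member, 79.6 kcal/mol, is higher than that for the methyl member, 77.9 kcal/mol. As to the size of the difference, the blind forecast of 2.0 kcal/mol for the gap by which the methyl member would lie below the other, both barriers taken in electronic energy above the minimum at the reactant end of the path at ωB97M-V/def2-TZVP//B3LYP-D3(BJ)/def2-SVP in the gas phase, came out 0.3 kcal/mol too large, which counts as a hit. Taken from one member to the other, the barrier in electronic energy above the minimum at the reactant end of the path at ωB97M-V/def2-TZVP//B3LYP-D3(BJ)/def2-SVP in the gas phase of the cyanomethyl member lies 1.7 kcal/mol above that of the methyl member.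

Now the transition states, bond by bond, beginning at C2. For what follows, charges are IAO charges and bond orders are Wiberg bond orders in the IAO basis, at B3LYP-D3(BJ)/def2-SVP. For the cyanomethyl member the calculation finds that at the transition state of the cyanomethyl member, C2-H3 and C2-C3 are about equally far along, and C3-H3 and C2-H3 are about equally far along at the transition state of the cyanomethyl member. In the methyl member C2-H3 and C2-C3 are about equally far along at the transition state of the methyl member, and at the transition state of the methyl member, C3-H3 and C2-H3 are about equally far along. The position of H3 between the two carbons comes next: C2-H3 at the transition state of the cyanomethyl member, 1.18 Å, is shorter than C3-H3, 1.57 Å, and C3-H3 at the transition state of the methyl member, 1.58 Å, is longer than C2-H3, 1.18 Å. Set side by side, the two members are about the same in the C2-H3 distance, the C3-H3 distance, the C2-C3 distance, the charge on C3, the charge on H3 and the charge on C2, all at the transition state. Along the path, the transition state is late in both members. Where the step ends is the remaining point: the reaction energy in electronic energy between the minima at the two ends of the path at ωB97M-V/def2-TZVP//B3LYP-D3(BJ)/def2-SVP in the gas phase for the methyl member, 46.5 kcal/mol, is lower than that for the cyanomethyl member, 48.3 kcal/mol.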